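The groups at the reacting atoms can be read from the reaction as drawn: `COC(=O)[C:5]1=[CH:8][C@@H:3]2[C@](C)(C=O)C[C@H:2]1[O:1][C:6]2=O>>COC(=O)[C:5]1=[CH:2]C[C@@](C)(C=O)[CH:3]=[CH:8]1.O=[C:6]=[O:1]`. As drawn, from left to right, this step is a retro-Diels-Alder loss of carbon dioxide from the bicyclic adduct of a 2-pyrone and an alkene. The reactant is a bridged lactone, in which a six-membered carbocycle is spanned by a two-atom bridge made up of O1 and the carbonyl carbon C6. C2 and C3 are the bridgeheads, and each carries one hydrogen. C2 is bonded to O1, to C5 and to a methylene carbon. C3 is bonded to C6, to C8 and to a ring carbon bearing a methyl group and a formyl group. C6 also carries the lactone's carbonyl oxygen. The third bridge is the double bond C8-C5, where C5 bears the methyl ester group and C8 bears one hydrogen. Two bonds break: C3-C6 and C2-O1. Each of C3-C8 and C5-C2 rises to a double bond, while C8-C5 drops to a single bond. O1-C6 rises to a double bond, and C6 with its two oxygens makes up the carbon dioxide. The carbocyclic product is a six-membered ring whose diene runs over C3, C8, C5 and C2. The ester group stands on C5, an inner carbon of that diene. The methylene carbon is bonded to C2, and the carbon bearing the methyl and formyl groups is bonded to C3. A barrier is counted from the reactant at its lowest located minimum; no structure was relaxed in a solvent model: each such model acts on the gas-phase geometries as they are; all barriers rest on electronic energies from B3LYP-D3(BJ)/def2-SVP. For this step the calculation gives a barrier of 30.6 kcal/mol in the gas phase and of 30.2 kcal/mol in a conductor-like polarizable continuum model of toluene, and the shift is -0.4 kcal/mol. With 400 steps of this class counted, the same change of medium shifts the barrier by -0.9 kcal/mol in the median, and by -1.2 kcal/mol to -0.3 kcal/mol in eight of ten; this step, itself counted, lies within that span. Should a further step of the class come up, take 0.9 kcal/mol off the value in the gas phase, and the result estimates that step's barrier in the conductor-like model of toluene; the margin on that is 0.6 kcal/mol, the farthest that the span runs from its median; the margin tells how well the one medium's barrier can stand in for the other's, nothing on the continuum model's accuracy; the margin of this class is larger than half of its median shift (0.6 kcal/mol against 0.9 kcal/mol): in eight of ten counted steps the barrier shifts the same way, by -1.2 kcal/mol at one end and -0.3 kcal/mol at the other. For the step at hand, 30.6 kcal/mol less 0.9 kcal/mol gives 29.7 kcal/mol; in the conductor-like model of toluene the calculation finds 30.2 kcal/mol, so that 0.5 kcal/mol lies between the two, inside the margin; with nothing taken off the gap would be 0.4 kcal/mol: on this step the rule does worse than leaving the barrier as it is.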